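`Cl[C:8]#[N+:6][O-:1].C[C:4](C)=[N:7]CC#N>>C[C:4]1(C)[O:1][N:6]=[C:8](Cl)[N:7]1CC#N`

`C=C[C:8]#[N+:6][O-:1].C[C:4](C)=[N:7]CC#N>>C=C[C:8]1=[N:6][O:1][C:4](C)(C)[N:7]1CC#N`

Taken from left to right as drawn, the one reaction is a 1,3-dipolar cycloaddition of a nitrile oxide to an imine and so is the other.

Same in both: the imine `C[C:4](C)=[N:7]CC#N` stands on the left-hand side, with C4 double-bonded to N7, two methyl groups on C4 and a cyanomethyl group on N7. Its partner on the left is a nitrile oxide, with C8 triple-bonded to N6, N6 bonded to O1, a formal plus charge on N6 and a formal minus charge on O1: `Cl[C:8]#[N+:6][O-:1]` in the chloro member, `C=C[C:8]#[N+:6][O-:1]` in the vinyl member. Each right-hand side holds one molecule, a five-membered ring running O1, N6, C8, N7, C4: `C[C:4]1(C)[O:1][N:6]=[C:8](Cl)[N:7]1CC#N` for the chloro member, `C=C[C:8]1=[N:6][O:1][C:4](C)(C)[N:7]1CC#N` for the vinyl member. Two new bonds to note for both members: C8-N7 forms, and O1-C4 forms. No bond breaks outright in the drawing. C8-N6 drops to a double bond, and N7-C4 drops to a single bond. The formal charges on N6 and O1 are gone. One group differs: a chlorine atom in the chloro member, a vinyl group in the vinyl member. On the left-hand side it sits directly on C8, an atom whose bonds change. On the right-hand side it sits on that same atom, now the ring carbon between N6 and N7.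

Right-hand side less left-hand side, taken between the separate, relaxed molecules of the two sides: that is either member's reaction energy; reaction energies are ranked with their signs, the more negative being the lower, and not ranked at 1.0 kcal/mol or less apart; structures are not part of the comparison: reactants and products are those of B3LYP-D3(BJ)/def2-SVP, and so are the harmonic frequencies; the level B3LYP-D3(BJ)/def2-SVP and the gas phase are common to the four reaction energies; free energy is meant at 298.15 K, with each molecule as an ideal gas at 1 atm; where two molecules become one, the free motion of two is traded for vibration in one, and the entropy so lost puts the reaction energy in free energy above the electronic one. Taken in electronic energy, the reaction energy is -50.4 kcal/mol in the chloro member's case and -39.4 kcal/mol in the vinyl member's; the difference comes to 11.0 kcal/mol, and the lower value belongs to the chloro member. In free energy, -31.5 kcal/mol is computed as the reaction energy of the chloro member, -21.2 kcal/mol as that of the vinyl member; the difference comes to 10.3 kcal/mol, and the lower value belongs to the chloro member. The difference, the vinyl member's reaction energy less the chloro member's, is itself a reaction energy: that of a formal exchange, the vinyl member's reaction run forwards and the chloro member's run backwards. On going from electronic energy to free energy the reaction energy of the chloro member shifts by +18.9 kcal/mol, the one of the vinyl member by +18.2 kcal/mol: the difference goes from +11.0 kcal/mol to +10.3 kcal/mol, a change of 0.7 kcal/mol. From 66 reactions of this class 79 pairs were formed and counted: 0.8 kcal/mol is the median size of a difference's change, 17.2 kcal/mol that of a reaction energy's shift; in eight pairs out of ten the change is 1.9 kcal/mol or less; for the 66 pairs that can be ranked in electronic energy, the ranking in free energy is the same in 57, reversed in none and too close to call in 9; this pair is part of that count. For one more pair from the class, the difference in free energy can be put equal to the one in electronic energy, a rule that is off by 1.9 kcal/mol or less eight times out of ten; the ranking is kept in 57 of 66 ranked pairs; for a single reaction energy the median shift is 17.2 kcal/mol, two times the difference's 0.8 kcal/mol or more; whether the harmonic treatment is right in itself, these counts do not say. For this pair the rule is off by 0.7 kcal/mol, a miss within the 1.9 kcal/mol that covers eight pairs in ten; the ranking is the same both times: the chloro member lies lower in electronic energy and in free energy.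

How often such an estimate holds was counted on some computed cases of the class; for further cases it may hold less often.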